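Bonds to make and break, by atom label, in this step: `CC(=O)[CH:4]=[N+:8]=[N-:9].CC[CH:2]=[S:5]>>CC[C@@H:2]1[N:9]=[N:8][C@H:4](C(C)=O)[S:5]1`. The step drawn here, read from left to right, is a 1,3-dipolar cycloaddition of a diazo compound to a thiocarbonyl group.

Two bonds form, C4-S5 and N9-C2, and nothing breaks outright. C4-N8 drops to a single bond, and S5-C2 drops to a single bond. N8-N9 is drawn double on both sides of the arrow.

Now the partners. The diazo compound is `CC(=O)[CH:4]=[N+:8]=[N-:9]`, a diazo ketone. C4 carries one hydrogen and an acetyl group and is double-bonded to N8. N8 has the formal plus charge and the terminal atom N9 has the formal minus charge. The thiocarbonyl partner is `CC[CH:2]=[S:5]`, a thioaldehyde. C2 carries one hydrogen and an ethyl group and is double-bonded to S5, which has no other substituent. Neither partner contains a ring.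

Watch the pairing: the carbon end of the diazo unit, C4, bonds to the sulfur S5, and the nitrogen end, N9, bonds to the carbon C2. The acetyl and ethyl groups are spectators, with none of their bonds among the changes.

The product is `CC[C@@H:2]1[N:9]=[N:8][C@H:4](C(C)=O)[S:5]1`. New in it is a five-membered ring of S5, C2, N9, N8 and C4, and the formal charges are gone. C4 now bears S5, N8, the acetyl group and a hydrogen; C2 bears S5, N9, the ethyl group and a hydrogen. Both are stereocentres, with the configurations as drawn.

Geometries from B3LYP-D3(BJ)/def2-SVP; on them electronic energies in the gas phase, barriers from the separated molecules. The barrier of this step: 9.2 kcal/mol at M06-2X/def2-TZVP; 8.3 kcal/mol at ωB97M-V/def2-TZVP; the move, -0.9 kcal/mol. Over 30 steps of the class, computed alike, that change has a median of -1.0 kcal/mol; its middle eight tenths run from -1.6 kcal/mol to -0.4 kcal/mol: this step lies inside that span. For a next step of this class computed alike: add the class's median to the barrier at M06-2X/def2-TZVP and allow for 0.6 kcal/mol: in eight of ten or more of these steps the sum lay that near the barrier at ωB97M-V/def2-TZVP. For this step too the sum came within the allowance: 8.2 kcal/mol, 0.1 kcal/mol from its barrier at ωB97M-V/def2-TZVP; taken as it is, the barrier at M06-2X/def2-TZVP misses that at ωB97M-V/def2-TZVP by 0.9 kcal/mol; this step is itself among the 30 steps counted.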